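The forecaster could see the drawing of this step and little else: the structures, the bonds that change, and what was to be asked of them. It could see no energy, no bond length and no bond order from the calculation. The step on the page runs `F[B:3](F)[CH2:8]/[CH:6]=[CH:2]/Br>>F[B:3](F)[C@@H:2](Br)[CH:6]=[CH2:8]`.

The step drawn here, read from left to right, is a 1,3-borotropic shift of an allylboron compound.

Read it the way you would read any scheme. On the left, B3 carries two fluorines and is bonded to C8, a methylene carbon. C8 is joined to C6, and C6 is double-bonded to C2, which carries the bromine. On the right, B3 is bonded to C2, so that carbon now bears both boron and bromine, and the double bond has moved to the far end of the chain. B3-C2 forms and B3-C8 breaks. C8-C6 rises to a double bond and C6-C2 drops to a single bond. Boron has simply walked from one end of a three-carbon chain to the other. Anyone holding this drawing wants to know three things: how long the two boron contacts are at the crossing, where the crossing lies between the two ends, and what it costs.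

The forecaster reasoned that the empty p orbital on boron would reach over the allyl unit while the bond to C8 was being severed. It pictured both boron-carbon contacts as partial, with allyl character spread over the three carbons. The forecaster thought the two fluorines should weaken boron as an electrophile by feeding electrons into that empty orbital. It also thought the bromine would make C2 a poorer donor toward boron. The forecaster expected the product to lie somewhat above the reactant. It reasoned that the transition state should therefore sit toward the product side, with the forming bond to C2 already shorter than the breaking bond to C8. The forecaster concluded that the damped boron and the unfavourable energy balance would together fix the height of the barrier.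

Now to the calculation, and to the saddle point itself, where the optimised structure has a single imaginary frequency of 535i cm-1. The bond being made comes up for inspection with B3-C2 at 1.82 Å at the transition state. The forecast of 2.10 Å for B3-C2 proved 0.28 Å too long. The finished bond comes out with B3-C2 at 1.57 Å at the product end of the path. Turning to the bond being given up, the same structure has B3-C8 at 1.85 Å at the transition state. The forecast of 2.25 Å for B3-C8 proved 0.40 Å too long. At the start of the step, that bond stands with B3-C8 at 1.57 Å at the reactant end of the path.

Lengths are one way of reading a saddle point, and bond orders are another. By bond order is meant the Wiberg bond order in the IAO basis, by charge the IAO charge, at B3LYP-D3(BJ)/def2-SVP. The two contacts to boron carry a B3-C2 bond order of 0.54 at the transition state and a B3-C8 bond order of 0.52. Along the carbon chain, the calculation has a C8-C6 bond order of 1.30 and a C6-C2 bond order of 1.25. The charges are best read atom by atom, against the start of the step. Boron has 0.75 e on B3 at the reactant end of the path and 0.67 e on B3 at the transition state. The carbon it is leaving has -0.43 e on C8 at the reactant end of the path and -0.36 e on C8 at the transition state. The carbon it is heading for has -0.21 e on C2 at the reactant end of the path and -0.29 e on C2 at the transition state.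

Next, the position of the crossing. B3-C2 has made 56% of its change in bond order, and B3-C8 has made 47% of its change in bond order. In the motion across the saddle point, B3-C2 makes up 48% of the stretching of the two forming and breaking bonds in the imaginary mode, and B3-C8 makes up 52% of the stretching of the two forming and breaking bonds in the imaginary mode. The two forming and breaking bonds have made 51% of their change in bond order on average at the transition state. The blind forecast that the transition state would be late does not hold: this is a central transition state. Along the path the bonds change in one stage.

That leaves the cost of the step. Unless something else is named, barriers are counted from the reactant at its lowest located minimum and given in free energy (low modes after Grimme, 1 atm), in the gas phase, at PBE0-D3(BJ)/def2-TZVP//B3LYP-D3(BJ)/def2-SVP. For the step as a whole, the calculation gives a 1.7 kcal/mol reaction energy at PBE0-D3(BJ)/def2-TZVP//B3LYP-D3(BJ)/def2-SVP in the gas phase, in free energy (low modes after Grimme, 1 atm), between the reactant and the product, each at its lowest located minimum. The climb to the transition state comes out as a 33.1 kcal/mol barrier at PBE0-D3(BJ)/def2-TZVP//B3LYP-D3(BJ)/def2-SVP in the gas phase, in free energy (low modes after Grimme, 1 atm), above the reactant at its lowest located minimum. The blind forecast of 25.0 kcal/mol for the barrier in free energy (low modes after Grimme, 1 atm) above the reactant at its lowest located minimum at PBE0-D3(BJ)/def2-TZVP//B3LYP-D3(BJ)/def2-SVP in the gas phase proved 8.1 kcal/mol too low.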